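In `CO[C:6](=[S:2])[O:1][c:7]1ccc(C2OCCO2)cc1>>CO[C:6]([S:2][c:7]1ccc(C2OCCO2)cc1)=[O:1]` the bond C7-S2 has to be made and the bond C7-O1 has to be broken. As drawn, from left to right, this step is a 1,3 shift of an aryl group from oxygen to sulfur in O-aryl thiono compounds. The reactant `CO[C:6](=[S:2])[O:1][c:7]1ccc(C2OCCO2)cc1` is a thionocarbonate built round C6. Three atoms are bonded to C6: S2 by a double bond, O1 by a single bond, and the oxygen of a methoxy group by a single bond. O1 links C6 to C7, a carbon of a benzene ring, and S2 bears no further substituent. Each of the two ring neighbours of C7 bears a hydrogen atom. The ring carbon para to C7 carries a five-membered cyclic acetal: its acetal carbon bears one hydrogen atom and two ring oxygen atoms, and two methylene groups complete that ring. S2 and C7 share no bond in the reactant; the chain S2, C6, O1, C7 connects them, and the atom that receives the aryl group and the atom that gives it up are both bonded to C6. In the product `CO[C:6](=[O:1])[S:2][c:7]1ccc(C2OCCO2)cc1` the new C7-S2 bond ties the aryl carbon to sulfur, O1-C6 rises to a double bond, and C6-S2 drops to a single bond. C6 now bears O1 as a carbonyl oxygen, the methoxy oxygen and S2, and S2 is the link between C6 and C7. Both barriers are electronic energies in the gas phase, counted from the reactant at its lowest located minimum, on geometries from B3LYP-D3(BJ)/def2-SVP. Between M06-2X/def2-TZVP and ωB97M-V/def2-TZVP this step's barrier moves by -2.4 kcal/mol: from 48.0 kcal/mol to 45.6 kcal/mol. In its class 253 steps are computed alike, median move -2.6 kcal/mol; eight of ten of those steps lie between -2.8 kcal/mol and -2.4 kcal/mol: this step lies at the upper edge of that span. The ωB97M-V/def2-TZVP barrier of a next step computed alike is estimated from its M06-2X/def2-TZVP barrier by adding the class's median, and 0.2 kcal/mol is the allowance: eight of ten or more of the counted steps lay inside. This step's own barriers, 48.0 kcal/mol at M06-2X/def2-TZVP and 45.6 kcal/mol at ωB97M-V/def2-TZVP, differ by 2.4 kcal/mol; the class's median added gives a sum of 45.4 kcal/mol, 0.2 kcal/mol away: within the allowance. The 253 steps counted include this step.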